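In the reaction `C[C:8]#[N+:7][N-:1]/[CH:6]=[N:5]/c1ccc(C(F)(F)F)cc1>>C[c:8]1[n:7][n:1][cH:6][n:5]1-c1ccc(C(F)(F)F)cc1`, a methyl group sits on C8 and a benzene ring bearing a trifluoromethyl group sits on N5. C8 is joined to N7 by a triple bond, N7 carries the positive formal charge and N1 the negative one, and C6, which carries one hydrogen, is linked to N5 by a double bond. As drawn, from left to right, this step is a ring closure of an N-imidoyl nitrile imine to a 4H-1,2,4-triazole.

One bond forms, C8-N5, and it closes the chain of atoms into a ring. The product as drawn holds a five-membered ring. In that drawing, C8-N7 drops to a double bond, N1-C6 rises to a double bond and C6-N5 drops to a single bond.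

The saddle point and the minima on both sides were optimised at B3LYP-D3(BJ)/def2-SVP, and each further level named below is a single point on those geometries. How high is the barrier at the level of the geometry, what does each of the other levels give, and how far does each value stand from the first one? The level is B3LYP-D3(BJ)/def2-SVP in the gas phase, the energies are given in electronic energy and a barrier is counted from the reactant at its lowest located minimum, unless something else is named.

The geometry's own level returns a barrier that comes to 6.4 kcal/mol above the reactant at its lowest located minimum, in electronic energy at B3LYP-D3(BJ)/def2-SVP in the gas phase. The first single point yields a barrier that comes to 6.7 kcal/mol above the reactant at its lowest located minimum, in electronic energy at M06-2X/6-31G(d)//B3LYP-D3(BJ)/def2-SVP in the gas phase. The second brings a barrier that comes to 6.8 kcal/mol above the reactant at its lowest located minimum, in electronic energy at M06-2X/6-311+G(d,p)//B3LYP-D3(BJ)/def2-SVP in the gas phase. The third comes out as a barrier that comes to 6.5 kcal/mol above the reactant at its lowest located minimum, in electronic energy at PBE0-D3(BJ)/def2-SVP//B3LYP-D3(BJ)/def2-SVP in the gas phase. The fourth gives a barrier that comes to 6.1 kcal/mol above the reactant at its lowest located minimum, in electronic energy at PBE0-D3(BJ)/def2-TZVP//B3LYP-D3(BJ)/def2-SVP in the gas phase.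

What of the energy of the whole step, from the open chain to the ring? The geometry's own level assigns a reaction energy of -46.7 kcal/mol between the reactant and the product, each at its lowest located minimum, in electronic energy at B3LYP-D3(BJ)/def2-SVP in the gas phase. In the order used for the barriers, the first single point yields a reaction energy of -54.0 kcal/mol between the reactant and the product, each at its lowest located minimum, in electronic energy at M06-2X/6-31G(d)//B3LYP-D3(BJ)/def2-SVP in the gas phase. The second brings a reaction energy of -51.3 kcal/mol between the reactant and the product, each at its lowest located minimum, in electronic energy at M06-2X/6-311+G(d,p)//B3LYP-D3(BJ)/def2-SVP in the gas phase. The third comes out as a reaction energy of -51.7 kcal/mol between the reactant and the product, each at its lowest located minimum, in electronic energy at PBE0-D3(BJ)/def2-SVP//B3LYP-D3(BJ)/def2-SVP in the gas phase. The fourth gives a reaction energy of -51.5 kcal/mol between the reactant and the product, each at its lowest located minimum, in electronic energy at PBE0-D3(BJ)/def2-TZVP//B3LYP-D3(BJ)/def2-SVP in the gas phase.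

This leaves the question of how far each barrier stands from that of the geometry's own level, taken in the same order. To begin, from B3LYP-D3(BJ)/def2-SVP to M06-2X/6-31G(d)//B3LYP-D3(BJ)/def2-SVP the barrier, counted from the reactant at its lowest located minimum, moves by 0.3 kcal/mol: the two values count as about the same; both barriers are in electronic energy in the gas phase. Next, from B3LYP-D3(BJ)/def2-SVP to M06-2X/6-311+G(d,p)//B3LYP-D3(BJ)/def2-SVP the barrier, counted from the reactant at its lowest located minimum, moves by 0.4 kcal/mol: the two values count as about the same; both barriers are in electronic energy in the gas phase. Then from B3LYP-D3(BJ)/def2-SVP to PBE0-D3(BJ)/def2-SVP//B3LYP-D3(BJ)/def2-SVP the barrier, counted from the reactant at its lowest located minimum, moves by 0.1 kcal/mol: the two values count as about the same; both barriers are in electronic energy in the gas phase. Finally, from B3LYP-D3(BJ)/def2-SVP to PBE0-D3(BJ)/def2-TZVP//B3LYP-D3(BJ)/def2-SVP the barrier, counted from the reactant at its lowest located minimum, moves by 0.3 kcal/mol: the two values count as about the same; both barriers are in electronic energy in the gas phase.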